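Let us write the step on the board and read it slowly: `CN/[C:4](=[N:9]/[H])[CH:8](C)C[CH:7]=[CH2:5]>>CN[C:4]#[N:9].C[CH:8]1C[CH:7]1[CH3:5]`. C4 carries a methylamino group and a double bond to N9, and N9 holds H9. Next to C4 stands C8, which bears a methyl group and a methylene group. That methylene leads on to C7, whose double bond reaches the terminal carbon C5.

Two bonds form, C5-H9 and C8-C7, and two break, H9-N9 and C8-C4. C7-C5 drops to a single bond, and C4-N9 rises to a triple bond. In the drawn hydrocarbon, C8, C7 and the methylene carbon between them make a three-membered ring, and C5 is now a methyl group carrying the former H9.

The calculation locates the saddle point of this step, and the minima on both sides, at B3LYP-D3(BJ)/def2-SVP in the gas phase. At the saddle point the reacting atoms form a ring of six atoms. The other levels on our board, B3LYP/def2-SVP, M06-2X/def2-TZVP and ωB97M-V/def2-TZVP, are single points on those geometries. How high is the saddle point at each level, and how far apart do the numbers lie?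

We need a convention for the energies: Unless something else is named, an energy here is an electronic energy at B3LYP-D3(BJ)/def2-SVP in the gas phase, and a barrier is counted from the minimum at the reactant end of the path. The geometry's own level comes to the board with a barrier in electronic energy above the minimum at the reactant end of the path at B3LYP-D3(BJ)/def2-SVP in the gas phase that comes to 81.4 kcal/mol. Beside it we write a barrier in electronic energy above the minimum at the reactant end of the path at B3LYP/def2-SVP//B3LYP-D3(BJ)/def2-SVP in the gas phase that comes to 81.9 kcal/mol. The next name on our list brings a barrier in electronic energy above the minimum at the reactant end of the path at M06-2X/def2-TZVP//B3LYP-D3(BJ)/def2-SVP in the gas phase that comes to 86.1 kcal/mol. The remaining name gives a barrier in electronic energy above the minimum at the reactant end of the path at ωB97M-V/def2-TZVP//B3LYP-D3(BJ)/def2-SVP in the gas phase that comes to 88.1 kcal/mol.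

Now the two ends of the path, in the same order of levels. We start from a reaction energy in electronic energy between the minima at the two ends of the path at B3LYP-D3(BJ)/def2-SVP in the gas phase that comes to 23.0 kcal/mol. Beside it stands a reaction energy in electronic energy between the minima at the two ends of the path at B3LYP/def2-SVP//B3LYP-D3(BJ)/def2-SVP in the gas phase that comes to 20.7 kcal/mol. The next entry is a reaction energy in electronic energy between the minima at the two ends of the path at M06-2X/def2-TZVP//B3LYP-D3(BJ)/def2-SVP in the gas phase that comes to 18.8 kcal/mol. The board closes this column with a reaction energy in electronic energy between the minima at the two ends of the path at ωB97M-V/def2-TZVP//B3LYP-D3(BJ)/def2-SVP in the gas phase that comes to 21.3 kcal/mol.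

What separates each barrier from the one at the geometry's own level? For the dispersion term, at B3LYP-D3(BJ)/def2-SVP, in electronic energy, the D3(BJ) dispersion term moves the barrier, counted from the minimum at the reactant end of the path, by 0.5 kcal/mol, which counts as about the same. We take the remaining two in their order. Set against B3LYP-D3(BJ)/def2-SVP, M06-2X/def2-TZVP//B3LYP-D3(BJ)/def2-SVP raises the barrier, counted from the minimum at the reactant end of the path, by 4.7 kcal/mol, both in electronic energy in the gas phase. Set against B3LYP-D3(BJ)/def2-SVP, ωB97M-V/def2-TZVP//B3LYP-D3(BJ)/def2-SVP raises the barrier, counted from the minimum at the reactant end of the path, by 6.7 kcal/mol, both in electronic energy in the gas phase.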